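Begin at the reactant end of the path, where the drawing holds two separate molecules with no bond between them. The reaction as drawn is `CC/[CH:1]=[N+:8](/C)[O-:6].O=C/[CH:9]=[CH:5]/C(F)(F)F>>CC[C@H:1]1[N:8](C)[O:6][C@H:9](C=O)[C@H:5]1C(F)(F)F`. As drawn, from left to right, this step is a 1,3-dipolar cycloaddition of a nitrone to an alkene.

In the nitrone, C1 carries an ethyl group and one hydrogen and is double-bonded to N8. N8 bears a methyl group and a formal positive charge, and O6, bonded to N8, bears a formal negative charge. In the alkene, C5 and C9 are joined by a double bond, with a trifluoromethyl group on C5 and a formyl group on C9.

Two bonds form, C1-C5 and O6-C9. C1-N8 drops to a single bond, and C5-C9 drops to a single bond. The nitrogen-oxygen bond stays in place as drawn. The product as drawn holds a five-membered ring with one nitrogen and one oxygen in it. The shape of the transition state on this path is endo, with the formyl group as the reference group, and s-cis: the non-reacting carbonyl group on C9 has its oxygen on the same side of its bond to C9 as the double bond C5-C9.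

Here the level is B3LYP-D3(BJ)/def2-SVP in the gas phase, energies are told in electronic energy and a barrier is measured from the complex of the two partners, save where something else is named. The charges are IAO charges and the bond orders are of Wiberg's kind, in the IAO basis. The pairs to look at are C1 with C5 and O6 with C9: 2% of the way along the stretch of the path in which the bonds change, the electronic energy at B3LYP-D3(BJ)/def2-SVP in the gas phase lies 4.7 kcal/mol above the complex of the two partners; C1-C5 measures 2.71 Å (bond order 0.08), O6-C9 measures 2.56 Å (0.07).

Where does the transition state lie? 50% of the stretch of the path in which the bonds change lies before the transition state.

How high does the path climb to that point? The calculation finds a barrier that comes to 13.2 kcal/mol above the complex of the two partners, in electronic energy at B3LYP-D3(BJ)/def2-SVP in the gas phase. Beside it stands a barrier that comes to 17.3 kcal/mol above the complex of the two partners, in electronic energy at ωB97M-V/def2-TZVP//B3LYP-D3(BJ)/def2-SVP in the gas phase.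

How far have the bond changes come at the transition state? Judged by how far the bond changes have come at the transition state, 39% on average (under 40% early, over 60% late), the transition state is early; the per cent of the stretch says where it lies on the way, which is another measure.

Which of the two new bonds has come further there? At the transition state, C1-C5 is further along than O6-C9.

Do the two new bonds change together or one after the other? Along the path O6-C9 lags behind C1-C5. C1-C5 reaches half of its change at 50% of the stretch of the path in which the bonds change, while O6-C9 reaches half of its change at 69% of that stretch.

How do C1-C5 and O6-C9 stand on the product side of the transition state? 98% of the way along the stretch of the path in which the bonds change, the electronic energy at B3LYP-D3(BJ)/def2-SVP in the gas phase lies 7.5 kcal/mol below the complex of the two partners; C1-C5 measures 1.59 Å (bond order 0.92), O6-C9 measures 1.55 Å (0.85). From the point at 98% of that stretch the energy has 7.7 kcal/mol yet to fall to the minimum at the product end of the path. For the step as a whole, the calculation arrives at a reaction energy that comes to -15.2 kcal/mol between the minima at the two ends of the path, in electronic energy at B3LYP-D3(BJ)/def2-SVP in the gas phase.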